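Vinyl member: `C=C/[CH:6]=[N+:3](/C)[O-:8].[CH:1]#[CH:7]>>C=C[C@@H:6]1[N:3](C)[O:8][CH:7]=[CH:1]1`

Acetyl member: `CC(=O)/[CH:6]=[N+:3](/C)[O-:8].[CH:1]#[CH:7]>>CC(=O)[C@@H:6]1[N:3](C)[O:8][CH:7]=[CH:1]1`

As drawn, from left to right, either reaction is a 1,3-dipolar cycloaddition of a nitrone to an alkyne.

Single change between the two structures: the group on C6, a vinyl group in the vinyl member, an acetyl group, attached through its carbonyl carbon, in the acetyl member. C6 is the nitrone carbon and gains a bond in the reaction, which puts the varied group directly on a reacting atom. Everything else is common to both. The nitrone has C6 double-bonded to N3, with a methyl group and O8 also on N3; N3 carries the formal plus charge, O8 the formal minus. The partner is plain ethyne, C1 triply bonded to C7. In both members, C6-C1 forms and O8-C7 forms. C6-N3 drops to a single bond, and C1-C7 ends up as a double bond. As drawn, nothing breaks outright. Each product is a neutral five-membered ring running C6, C1, C7, O8, N3, with the methyl group on N3 and the varied group on C6, now a ring carbon carrying one hydrogen.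

The kind of energy and the medium stay the same throughout: electronic energy, in the gas phase; for either member a barrier is the height above the separated molecules; at 1.0 kcal/mol or less a gap counts as too close to call; the geometries come from B3LYP-D3(BJ)/def2-SVP for both levels.

At B3LYP-D3(BJ)/def2-SVP the calculation gives 11.3 kcal/mol for the vinyl member and 8.6 kcal/mol for the acetyl member: the acetyl member has the lower barrier, by 2.7 kcal/mol.

The barriers at B3LYP-D3(BJ)/def2-TZVP are 15.5 kcal/mol for the vinyl member and 12.3 kcal/mol for the acetyl member; the gap is 3.2 kcal/mol, and the lower barrier is the acetyl member's.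

Between B3LYP-D3(BJ)/def2-SVP and B3LYP-D3(BJ)/def2-TZVP the two barriers move by +4.2 kcal/mol (the vinyl member) and +3.7 kcal/mol (the acetyl member); taken as the acetyl member's barrier less the vinyl member's, the gap is -2.7 kcal/mol at B3LYP-D3(BJ)/def2-SVP and -3.2 kcal/mol at B3LYP-D3(BJ)/def2-TZVP, a move of 0.5 kcal/mol.

With 438 pairs of 420 reactions of this class counted, a single barrier moves by a median of 4.9 kcal/mol, the gap of a pair by a median of 0.4 kcal/mol, signs left aside; eight of ten gaps stay within 0.8 kcal/mol; of the 285 pairs whose gap is called at B3LYP-D3(BJ)/def2-SVP, the order at B3LYP-D3(BJ)/def2-TZVP is the same in 253, the reverse in none and too close to call in 32; this pair is one of those counted.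

Turning to a further pair of the class, the gap at B3LYP-D3(BJ)/def2-SVP carries over to B3LYP-D3(BJ)/def2-TZVP as it is, within 0.8 kcal/mol in eight cases of ten; a barrier by itself moves by 4.9 kcal/mol in the median, at least twice as far as a gap (0.4 kcal/mol); these numbers are on the change of level alone, not on how true either level is.

This pair's gap moves by 0.5 kcal/mol, within the allowance of 0.8 kcal/mol; the pair's order holds: the acetyl member has the lower barrier at B3LYP-D3(BJ)/def2-SVP and at B3LYP-D3(BJ)/def2-TZVP.

How often such an estimate holds was counted on some computed cases of the class; for further cases it may hold less often.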